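Start with the drawing, since a chemist reads the groups before anything else: `c1ccc(/[N:9]=[CH:8]/[C:1]2=[C:7]([CH3:6])CCC2)cc1>>c1ccc([NH:9]/[CH:8]=[C:1]2/CCC[C:7]2=[CH2:6])cc1`. On the left, N9 carries a phenyl ring and is double bonded to C8. C8 bears one hydrogen and is joined to C1. C1 and C7 are the two alkene carbons of a carbocycle with five members. C7 also carries a methyl group, C6, and H6 is one of its hydrogens.

The step drawn here, read from left to right, is a [1,5] sigmatropic shift of hydrogen from a methyl group, cis to the imine carbon and facing the lone pair of nitrogen, to the nitrogen of a 1-azadiene, giving a dienamine.

Reading the two sides against each other, H6-C6 breaks and H6-N9 forms in the same step. C6-C7 rises to a double bond, C1-C8 rises to a double bond, C7-C1 drops to a single bond and C8-N9 drops to a single bond.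

How hard should that be? The forecaster reasoned that H6 must pass between two atoms of different character with no acid or base to assist. It reasoned that the electrons would have to reorganise along the whole conjugated path. The phenyl group should help by conjugating with the developing lone pair on N9. The stiff ring framework should push the other way.

The forecaster expected the product to lie above the reactant. It reasoned that a carbon-nitrogen double bond would be traded for a carbon-carbon double bond and a new bond from nitrogen to H6. An exocyclic terminal double bond should be less stable than the internal tetrasubstituted one. Conjugation of nitrogen with the phenyl ring and the diene should win back part of that.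

Now for the numbers. The setting, unless another is named: electronic energy, ωB97M-V/def2-TZVP//B3LYP-D3(BJ)/def2-SVP, the gas phase, with a barrier measured from the reactant at its lowest located minimum.

The calculation puts this shift at a 33.3 kcal/mol barrier at ωB97M-V/def2-TZVP//B3LYP-D3(BJ)/def2-SVP in the gas phase, in electronic energy, above the reactant at its lowest located minimum. The blind forecast of 33.0 kcal/mol for the barrier in electronic energy above the reactant at its lowest located minimum at ωB97M-V/def2-TZVP//B3LYP-D3(BJ)/def2-SVP in the gas phase lies 0.3 kcal/mol under the calculated value and counts as a hit.

That figure describes a motionless molecule, and a chemist heating a flask wants other bookkeeping. Counting vibrations at their ground level leaves a 30.5 kcal/mol barrier at ωB97M-V/def2-TZVP//B3LYP-D3(BJ)/def2-SVP in the gas phase, in electronic energy with zero-point energy, above the reactant at its lowest located minimum. Thermal terms bring a 29.9 kcal/mol barrier at ωB97M-V/def2-TZVP//B3LYP-D3(BJ)/def2-SVP in the gas phase, in enthalpy, above the reactant at its lowest located minimum.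

The free energy of activation is the gap in Gibbs energy between the saddle point and the reactant, the quantity that goes into a rate expression.

The plain vibrational treatment gives a 31.5 kcal/mol barrier at ωB97M-V/def2-TZVP//B3LYP-D3(BJ)/def2-SVP in the gas phase, in free energy (harmonic, 1 atm), above the reactant at its lowest located minimum. Handling the soft vibrations separately gives a 31.3 kcal/mol barrier at ωB97M-V/def2-TZVP//B3LYP-D3(BJ)/def2-SVP in the gas phase, in free energy (low modes after Grimme, 1 atm), above the reactant at its lowest located minimum. With the standard state changed, the figure reads as a 31.3 kcal/mol barrier at ωB97M-V/def2-TZVP//B3LYP-D3(BJ)/def2-SVP in the gas phase, in free energy (low modes after Grimme, 1 M), above the reactant at its lowest located minimum. Seen as a shift, the barrier, counted from the reactant at its lowest located minimum, falls by 2.0 kcal/mol when free energy (low modes after Grimme, 1 M) takes the place of electronic energy at B3LYP-D3(BJ)/def2-SVP in the gas phase.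

Next comes the choice of method. One set of structures, the saddle point and the minima on both sides as optimised at B3LYP-D3(BJ)/def2-SVP, gives a barrier in electronic energy above the reactant at its lowest located minimum in the gas phase of 28.8 kcal/mol at B3LYP-D3(BJ)/def2-SVP, 34.0 kcal/mol at B3LYP/6-31G(d), 32.9 kcal/mol at B3LYP-D3(BJ)/6-31G(d), 29.1 kcal/mol at PBE0-D3(BJ)/def2-TZVP and 33.3 kcal/mol at ωB97M-V/def2-TZVP.

Each alternative can also be set against the method that made the geometries. From B3LYP-D3(BJ)/def2-SVP to B3LYP/6-31G(d)//B3LYP-D3(BJ)/def2-SVP the barrier, counted from the reactant at its lowest located minimum, rises by 5.2 kcal/mol; both barriers are in electronic energy in the gas phase. The second comparison is this: from B3LYP-D3(BJ)/def2-SVP to B3LYP-D3(BJ)/6-31G(d)//B3LYP-D3(BJ)/def2-SVP the barrier, counted from the reactant at its lowest located minimum, rises by 4.1 kcal/mol; both barriers are in electronic energy in the gas phase. The third completes the set: from B3LYP-D3(BJ)/def2-SVP to PBE0-D3(BJ)/def2-TZVP//B3LYP-D3(BJ)/def2-SVP the barrier, counted from the reactant at its lowest located minimum, moves by 0.3 kcal/mol: the two values count as about the same; both barriers are in electronic energy in the gas phase.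

The step ends at the dienamine `C=C1CCC/C1=C/Nc1ccccc1`. The path carries a 4.0 kcal/mol reaction energy at ωB97M-V/def2-TZVP//B3LYP-D3(BJ)/def2-SVP in the gas phase, in electronic energy, between the minima at the two ends of the path. It also carries a 2.6 kcal/mol reaction energy at B3LYP-D3(BJ)/def2-SVP in the gas phase, in electronic energy, between the minima at the two ends of the path. The product stands at a 6.8 kcal/mol reaction energy at ωB97M-V/def2-TZVP//B3LYP-D3(BJ)/def2-SVP in the gas phase, in electronic energy, between the reactant and the product, each at its lowest located minimum. The blind forecast of 6.0 kcal/mol for the reaction energy in electronic energy between the reactant and the product, each at its lowest located minimum at ωB97M-V/def2-TZVP//B3LYP-D3(BJ)/def2-SVP in the gas phase lies 0.8 kcal/mol under the calculated value and counts as a hit.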